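In `[H]/N=[CH:3]/[CH3:7].O=C[CH:1]=[CH2:6]>>N=[C:3]=[CH2:7].O=C[CH2:1][CH3:6]` the bonds to be made are H3-C1 and H7-C6, and the bonds to be broken are C3-H3 and C7-H7. The steps of its class are taken from two public data sets and computed anew: those in which the same pattern of bonds between the same elements forms, breaks and changes in order. One reactant is ethanimine, `[H]/N=[CH:3]/[CH3:7]`, a two-carbon imine. Its carbon C3 carries the imine nitrogen through a double bond, the hydrogen H3 and the methyl carbon C7. C7 carries H7 and two further hydrogens, and the nitrogen carries one hydrogen that stands outside the reacting atoms. The other reactant is acrolein, `[CH2:6]=[CH:1]C=O`, a three-carbon aldehyde with a carbon-carbon double bond next to the formyl group. C1 and C6 are the two ends of that double bond: C1 carries the formyl group and one hydrogen, and C6 is a methylene end with two hydrogens. All four species are neutral as drawn, with no formal charges. H3 passes from C3 to C1, and H7 passes from C7 to C6, in the same step. The two hydrogens start on neighbouring carbons of ethanimine and end on neighbouring carbons of acrolein, and no carbon-carbon bond forms between the two molecules. At the saddle point the reacting atoms form a ring of six atoms, running C1, H3, C3, C7, H7, C6. C1-C6 drops to a single bond, and C7-C3 rises to a double bond. The carbon-nitrogen and carbon-oxygen double bonds stand unchanged on both sides as drawn. The products are ketenimine, `[CH2:7]=[C:3]=N`, in which C3 bears no hydrogen and has double bonds to C7 and to the nitrogen, and propanal, `[CH3:6][CH2:1]C=O`, in which C1 now bears two hydrogens and C6 is a methyl carbon. Gas phase, electronic energies, barriers from the separated molecules; the geometries come from B3LYP-D3(BJ)/def2-SVP. This step's barrier is 54.9 kcal/mol at B3LYP/def2-SVP and 50.2 kcal/mol at B3LYP-D3(BJ)/def2-SVP: it moves by -4.7 kcal/mol. The 71 steps of its class computed alike show -5.7 kcal/mol in the median for that change, eight of ten between -6.9 kcal/mol and -4.7 kcal/mol: this step lies at the upper edge of that span. What to allow for on a next step of this class computed alike: 1.2 kcal/mol around the barrier at B3LYP/def2-SVP with the class's median added, as in eight of ten or more of these steps. For this step too the sum came within the allowance: 49.2 kcal/mol, 1.0 kcal/mol from its barrier at B3LYP-D3(BJ)/def2-SVP; without the median added the miss is 4.7 kcal/mol; this step is itself among the 71 steps counted.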